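Look at what sits on and next to the reacting atoms in `C1CC12[CH:2]=[CH:5][CH:3]=[CH:8]2.C=C[CH:9]=[O:4]>>C=C[C@H:9]1[C@@H:2]2C3(CC3)[C@@H:8]([CH:3]=[CH:5]2)[O:4]1`. The step drawn here, read from left to right, is a hetero-Diels-Alder reaction of a diene with a heterodienophile. Start with the diene `[CH:5]1=[CH:2]C2([CH:8]=[CH:3]1)CC2`, a cyclopentadiene ring whose one saturated carbon is a spiro centre shared with a cyclopropane ring. Where does that spiro carbon stand? It is bonded to C2 and to C8, the two ends of the diene, and each of these ends carries one hydrogen. The inner diene carbons, C5 and C3, also carry one hydrogen each and are joined to each other by a single bond, with the double bonds C2-C5 and C3-C8 on either side. Now the heterodienophile `C=C[CH:9]=[O:4]`, which is acrolein. C9 is its aldehyde carbon and bears one hydrogen and a vinyl group, while O4 is the carbonyl oxygen, bonded to C9 alone. Which bonds change? Two bonds form, C2-C9 and C8-O4. Inside the diene, C2-C5 drops to a single bond, C3-C8 drops to a single bond, and C5-C3 rises to a double bond. In the aldehyde, C9-O4 drops to a single bond. The vinyl group stands outside these changes, and its carbon-carbon double bond is still there in the product. What does the saddle point look like? There C2, C5, C3, C8, O4 and C9 form a ring, and the shape is endo. What is new in the product `C=C[C@@H:9]1[O:4][C@@H:8]2[CH:3]=[CH:5][C@H:2]1C21CC1`? It has a six-membered ring holding O4, spanned between C2 and C8 by the spiro carbon, which keeps its cyclopropane ring. C2 now bears C9, and C8 now bears O4. On geometries from B3LYP-D3(BJ)/def2-SVP throughout: electronic energies in the gas phase, with barriers from the separated molecules. -7.3 kcal/mol: by so much this step's barrier moves from B3LYP/def2-SVP, 28.4 kcal/mol, to B3LYP-D3(BJ)/def2-SVP, 21.1 kcal/mol. The class's own record, 638 steps computed alike: a median move of -7.2 kcal/mol, eight of ten from -8.9 kcal/mol to -6.0 kcal/mol: this step lies inside that span. What to allow for on a next step of this class computed alike: 1.7 kcal/mol around the barrier at B3LYP/def2-SVP with the class's median added, as in eight of ten or more of these steps. Tried on this step: 21.2 kcal/mol expected, 21.1 kcal/mol found at B3LYP-D3(BJ)/def2-SVP: off by 0.1 kcal/mol, inside the allowance.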